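`[H]/N=[C:1](\[N:7](N)N)[N:8](C)[C:2](=C)N`

Three nitrogens sit on C1 in the reactant of `[H]/N=[C:1](\[N:7](N)N)[N:8](C)[C:2](=C)N>>C[N:8]=[C:1]=N.C=[C:2](N)[N:7](N)N`: an imine nitrogen bearing hydrogen, N7 and N8. In this step, as in every member of its class, a carbon-nitrogen bond forms, two carbon-nitrogen bonds break and a carbon-nitrogen single bond becomes a double bond; the members are steps that start from one molecule, all from a public data set and recomputed here. The sorting looks at the changing bonds and at which of them share an atom, at nothing beyond in the molecule; the members hold up to 10 non-hydrogen atoms.

N7 carries two amino groups and is joined to C1 alone among the carbons, giving a chain of three nitrogens with N7 at its centre. N8 carries a methyl group and links C1 to C2, and these two carbons are the only reacting carbons in the molecule. C2 is an alkene carbon: a double bond joins it to a terminal methylene group, and an amino group stands on it beside N8. The reactant holds no ring as drawn, and N7 and C2 are separated by the path through C1 and N8. Each bond that changes joins C1 or C2 to N7 or N8. The nitrogen N7, with its two amino groups, passes from C1 to C2: N7-C2 is the new bond and N7-C1 breaks. N8-C2 breaks as well, which parts the molecule in two, and N8-C1 rises to a double bond. At the saddle point, C1, N7, C2 and N8 form a ring of four atoms. The fragment holding C1 and N8 is `C[N:8]=[C:1]=N`, a carbodiimide in which C1 carries a double bond to each of its two nitrogens. In the other product, `C=[C:2](N)[N:7](N)N`, C2 now bears N7.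

On geometries from B3LYP-D3(BJ)/def2-SVP throughout: electronic energies in the gas phase, with barriers from the minimum at the reactant end of the path. 66.6 kcal/mol at M06-2X/def2-TZVP, 64.2 kcal/mol at ωB97M-V/def2-TZVP: this step's barrier moves by -2.4 kcal/mol between the two. Eight of ten of the 162 steps of its class computed alike show a move between -1.9 kcal/mol and -0.5 kcal/mol, with a median of -1.2 kcal/mol: this step lies under the lower end of that span. For a next step of this class computed alike: add the class's median to the barrier at M06-2X/def2-TZVP and allow for 0.7 kcal/mol: in eight of ten or more of these steps the sum lay that near the barrier at ωB97M-V/def2-TZVP. If nothing is added, this step's barrier at M06-2X/def2-TZVP is 2.4 kcal/mol off the one at ωB97M-V/def2-TZVP; adding the median gives 65.4 kcal/mol and leaves 1.2 kcal/mol: outside the allowance. This step is one of the 162 steps counted.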